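`CC[S@@:4](=O)[O:3][CH2:2][C:8]#[C:5]C1CCCC1`

An ethyl group and a double-bonded oxygen sit on the sulfur S4, and a cyclopentyl group sits on the alkyne carbon C5, in this step: `CC[S@@:4](=O)[O:3][CH2:2][C:8]#[C:5]C1CCCC1>>CC[S:4](=O)(=[O:3])[C:5](C1CCCC1)=[C:8]=[CH2:2]`.

The step drawn here, read from left to right, is a [2,3] rearrangement of a propargyl sulfinate to an allenyl sulfone.

The third group on S4 in the reactant is O3, a singly bonded oxygen that links the sulfur to the methylene carbon C2. C2 carries two hydrogens and is bonded to C8, the other end of the triple bond to C5. C5 carries no hydrogen. S4 has a stereo mark in the reactant and none in the product. C5-S4 forms and C2-O3 breaks. O3-S4 rises to a double bond, and C8-C2 rises to a double bond. C5-C8, a triple bond in the reactant, is a double bond in the product. The product's S4 carries the ethyl group and two double-bonded oxygens, and C5 carries S4 and the cyclopentyl group. C5, C8 and C2 make up an allene chain with C8 at its centre and C2 as a methylene end. At the saddle point the reacting atoms form a ring of five atoms.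

The barriers told here are electronic energies, all at B3LYP-D3(BJ)/def2-SVP; no structure was relaxed in a solvent model: each such model acts on the gas-phase geometries as they are; barriers are heights above the reactant at its lowest located minimum.

For this step a barrier of 32.7 kcal/mol in the gas phase stands beside one of 31.0 kcal/mol in a conductor-like polarizable continuum model of acetonitrile; that makes a shift of -1.7 kcal/mol.

In the class as counted, 85 steps, a median shift of -1.9 kcal/mol is found, and a span of -3.0 kcal/mol to -1.3 kcal/mol for eight of ten; this step, itself not counted, lies within that span.

For a further step that belongs to this class, its barrier in the gas phase less 1.9 kcal/mol stands for the one in the conductor-like model of acetonitrile, in most cases within 1.1 kcal/mol, the span's greatest distance from the median; such a margin leaves the continuum model's own error aside; with 1.1 kcal/mol of margin on 1.9 kcal/mol, eight cases of ten share the sign of the shift, while its size runs from -3.0 kcal/mol to -1.3 kcal/mol: which way is settled, how far is not.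

This step's barrier by the rule is 32.7 kcal/mol less 1.9 kcal/mol, which is 30.8 kcal/mol, while the conductor-like model of acetonitrile gives 31.0 kcal/mol, a distance of 0.2 kcal/mol, inside the margin; the barrier in the gas phase, left as it is, lies 1.7 kcal/mol from the value computed in the conductor-like model of acetonitrile.

How often such an estimate holds was counted on some computed cases of the class; for further cases it may hold less often.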